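Read the groups off the drawing: in `O[CH:8]=[O:5].N/[N:7]=[CH:6]/N>>N[N:7]1[CH:8](O)[O:5][CH:6]1N` a hydroxyl group stands on C8, an amino group on C6 and another amino group on N7. The steps of one class all share one pattern of changing bonds between the same elements; in this step a carbon-nitrogen bond forms, a carbon-oxygen bond forms, a carbon-nitrogen double bond becomes a single bond and a carbon-oxygen double bond becomes a single bond; the members are steps that start from two molecules, taken from a public data set and computed anew. Of a structure only the changing bonds, and which of them have an atom in common, decide on membership; 9 non-hydrogen atoms is the largest member's size. What are the two molecules? One is formic acid: C8 also bears a hydrogen and is double-bonded to O5. The other is a chain of four heavy atoms, with an amino nitrogen at each end and a double bond between C6 and N7 in the middle; C6 also bears a hydrogen. Which bonds change? N7-C8 forms, joining the chain's inner nitrogen to the acid's carbon, and C6-O5 forms, joining the chain's carbon to the acid's carbonyl oxygen. C8-O5 drops to a single bond, and C6-N7 drops to a single bond. What shape do the reacting atoms take at the saddle point? They form a ring of four atoms. What is new in the product? It holds a ring of four atoms, in which O5 and N7 each link C8 to C6. C8 now bears the hydroxyl group and a hydrogen, C6 the amino group and a hydrogen, and N7 its amino group beside its two ring bonds. Both barriers are electronic energies in the gas phase, counted from the separated molecules, on geometries from B3LYP-D3(BJ)/def2-SVP. This step's barrier is 42.3 kcal/mol at B3LYP-D3(BJ)/def2-SVP and 41.4 kcal/mol at ωB97M-V/def2-TZVP: it moves by -0.9 kcal/mol. Of its class 88 steps are computed alike: for them that move has a median of +1.0 kcal/mol, and eight of ten lie between -0.4 kcal/mol and +2.4 kcal/mol: this step lies under the lower end of that span. Here the allowance outweighs the class's median move, +1.0 kcal/mol; for a next step computed alike expect the barrier at ωB97M-V/def2-TZVP within 1.4 kcal/mol of its barrier at B3LYP-D3(BJ)/def2-SVP plus the class's median: it held in eight of ten or more of these steps. Left as it stands, this step's 42.3 kcal/mol at B3LYP-D3(BJ)/def2-SVP lies 0.9 kcal/mol from its barrier at ωB97M-V/def2-TZVP; the sum with the median, 43.3 kcal/mol, is 1.9 kcal/mol off, outside the allowance; here the barrier at B3LYP-D3(BJ)/def2-SVP taken as it is lies nearer than the sum. This step belongs to the 88 steps counted.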